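Start with what sits on the reacting atoms in the drawing: `C/[N:2]=[N+:5](\C)[N-:9]C(=O)C(F)(F)F.C/[CH:3]=[CH:4]/[N+](=O)[O-]>>C[N:2]1[N:5](C)[N:9](C(=O)C(F)(F)F)[C@@H:4]([N+](=O)[O-])[C@@H:3]1C`. As drawn, from left to right, this step is a 1,3-dipolar cycloaddition of an azimine to an alkene.

The azimine `C/[N:2]=[N+:5](\C)[N-:9]C(=O)C(F)(F)F` is an open chain of three nitrogens. N2 at one end bears a methyl group and is double-bonded to N5, the middle nitrogen, which bears its own methyl group and a formal positive charge. N9 at the other end carries the formal negative charge and a trifluoroacetyl group, attached through the carbonyl carbon. The alkene `C/[CH:3]=[CH:4]/[N+](=O)[O-]` has a methyl group on C3 and a nitro group on C4, each carbon also holding one hydrogen, and the two groups stand trans across C3-C4 in the drawing.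

Two bonds form: N2-C3 joins the methyl-bearing end of the azimine to the methyl-bearing alkene carbon, and N9-C4 joins the acylated nitrogen to the carbon that holds the nitro group. N2-N5 drops to a single bond, and C3-C4 drops to a single bond. The product `C[C@H:3]1[C@H:4]([N+](=O)[O-])[N:9](C(=O)C(F)(F)F)[N:5](C)[N:2]1C` is a five-membered ring made of N2, N5, N9, C4 and C3, with no formal charge on its three ring nitrogens. C3 and C4 are drawn as stereocentres.

All barriers rest on electronic energies from B3LYP-D3(BJ)/def2-SVP; each barrier stands above the separated molecules; the structures are the gas-phase ones throughout, and a solvent model is laid on them in single-point calculations. This step's numbers are for its exo transition state. For this step a barrier of 12.1 kcal/mol in a conductor-like polarizable continuum model of acetonitrile stands beside one of 11.5 kcal/mol in the SMD (solvation model based on density) continuum model of acetonitrile; that makes a shift of -0.6 kcal/mol. Across the 224 steps counted in this class, the barrier shifts by a median of -0.7 kcal/mol, in eight of ten steps by -1.2 kcal/mol to -0.3 kcal/mol; this step belongs to those counted and lies within that span. As for a further step of this class, take 0.7 kcal/mol off the value in the conductor-like model of acetonitrile, and the result estimates that step's barrier in the SMD model of acetonitrile; that estimate has a margin of 0.5 kcal/mol (so far does the span reach from its median); the margin speaks of the shift alone and leaves open whether either model is right; more than half of the median shift is margin here (0.5 kcal/mol of 0.7 kcal/mol): the direction carries to a further step, the size much less so. On the present step 12.1 kcal/mol less 0.7 kcal/mol comes out at 11.4 kcal/mol; the calculation in the SMD model of acetonitrile gives 11.5 kcal/mol, and that leaves 0.1 kcal/mol, inside the margin; with nothing taken off the gap would be 0.6 kcal/mol. On the same geometries the more reliable ωB97M-V/def2-TZVP puts this step's gas-phase barrier 9.2 kcal/mol higher than B3LYP-D3(BJ)/def2-SVP does.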